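`CO[C:6](C)=[C:8]=O.Fc1cc(F)cc([CH:4]=[O:3])c1>>CO[C@:6]1(C)[C:8](=O)[O:3][C@H:4]1c1cc(F)cc(F)c1`

`CO[C:6](C)=[C:8]=O.C1CC([CH:4]=[O:3])C1>>CO[C@@:6]1(C)[C:8](=O)[O:3][C@@H:4]1C1CCC1`

The pair shown is made of two reactions of a single class: from left to right as drawn, a [2+2] cycloaddition of a ketene with a carbonyl compound to a beta-lactone each time.

Both reactions start from the same ketene, `CO[C:6](C)=[C:8]=O`, in which C6 carries a methoxy group and a methyl group and is double-bonded to C8. On the left-hand side, this ketene stands beside an aldehyde, with C4 as the carbonyl carbon, double-bonded to O3. The aldehyde is `O=Cc1cc(F)cc(F)c1` in the 3,5-difluorophenyl member and `O=CC1CCC1` in the cyclobutyl member. On the right-hand side stands a single molecule, a beta-lactone: `CO[C@]1(C)C(=O)O[C@H]1c1cc(F)cc(F)c1` in the 3,5-difluorophenyl member and `CO[C@@]1(C)C(=O)O[C@@H]1C1CCC1` in the cyclobutyl member. Its ring has four atoms.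

The right-hand side has two bonds that the left-hand side lacks, C6-C4 and C8-O3, and these close the ring. The double bonds between C6 and C8 and between C4 and O3 are gone: C6-C8 drops to a single bond, and C4-O3 drops to a single bond.

The one group that changes from member to member is the group on C4: 3,5-difluorophenyl in one reaction, cyclobutyl in the other. On the left-hand side it is attached to the aldehyde carbon, and on the right-hand side to the ring carbon bonded to O3 and C6. On both sides, then, it sits directly on an atom whose bonds change. Each fluorine of the 3,5-difluorophenyl group stands four bonds from C4.

Two reaction energies within 1.0 kcal/mol of each other are too close to call; otherwise the more negative one is named as the lower; right-hand side less left-hand side, taken between the separate, relaxed molecules of the two sides: that is either member's reaction energy; the four numbers rest on the structures optimised at B3LYP-D3(BJ)/def2-SVP, on which the harmonic frequencies are computed at the same level; neither the level nor the medium changes: each number is a reaction energy at B3LYP-D3(BJ)/def2-SVP in the gas phase; each free energy is that of ideal gases at 1 atm and 298.15 K; two molecules end as one in both reactions: translation and rotation are given up for vibration, a loss of entropy that the free energy counts and the electronic energy does not.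

In electronic energy the 3,5-difluorophenyl member shows a reaction energy of -39.8 kcal/mol, the cyclobutyl member one of -43.0 kcal/mol; the difference comes to 3.2 kcal/mol, and the lower value belongs to the cyclobutyl member.

The 3,5-difluorophenyl member's reaction energy in free energy amounts to -21.8 kcal/mol, the cyclobutyl member's to -24.1 kcal/mol, so that the cyclobutyl member lies 2.3 kcal/mol lower.

Run the cyclobutyl member's reaction forwards and the 3,5-difluorophenyl member's backwards, on paper: the energy of that exchange is the cyclobutyl member's reaction energy less the 3,5-difluorophenyl member's.

On going from electronic energy to free energy the reaction energy of the 3,5-difluorophenyl member shifts by +18.0 kcal/mol, the one of the cyclobutyl member by +18.9 kcal/mol: the difference goes from -3.2 kcal/mol to -2.3 kcal/mol, a change of 0.9 kcal/mol.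

The count for this class covers 461 pairs built from 357 reactions: by size, reaction energies shift by 18.1 kcal/mol in the median and differences change by 0.3 kcal/mol; eight in ten differences change by no more than 0.7 kcal/mol; a lower member can be named in electronic energy in 393 pairs: in free energy the same member is lower in 378, the other in none, and the call is too close in 15; this pair is part of that count.

Looking ahead to the next pair of this class, the difference in electronic energy serves as the estimate in free energy, to within 0.7 kcal/mol eight times out of ten; in 378 of the 393 ranked pairs the lower member stays the same; for a single reaction energy the median shift is 18.1 kcal/mol, two times the difference's 0.3 kcal/mol or more; whether the harmonic treatment is right in itself, these counts do not say.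

For this pair the rule is off by 0.9 kcal/mol, a miss outside the 0.7 kcal/mol that covers eight pairs in ten; and the cyclobutyl member keeps the lower reaction energy from electronic energy to free energy.

How often such an estimate holds was counted on some computed cases of the class; for further cases it may hold less often.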